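What can be read off the drawing alone? The reactant `O=C(C(F)(F)F)/[CH:2]=[CH:4]/[O:6][CH2:8][CH:1]=[CH2:5]` is an allyl vinyl ether. C2 carries a ketone carbonyl whose other arm is a trifluoromethyl group. C4 is bonded to the ether oxygen O6, and O6 holds the methylene C8 of an allyl group that bears nothing but hydrogen. In the product `O=C(C(F)(F)F)[C@H:2]([CH2:5][CH:1]=[CH2:8])[CH:4]=[O:6]` the allyl group sits on C2, bound through C5, and C4 has become an aldehyde carbon. C2-C5 forms and O6-C8 breaks. C4-O6 rises to a double bond, as does C8-C1. C2-C4 drops to a single bond, and so does C1-C5. The reacting atoms form a ring of six at the transition state, and the arrangement studied is the boat, with the ketone carbonyl s-cis to the C2-C4 double bond.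

What would one expect from this much? The forecaster reasoned that the carbonyl on C2 should steady negative charge growing there, and that the ether oxygen should support positive character at C4 and O6. It thought that cleaving the allylic carbon-oxygen bond was the harder change, and that the acceptor on C2 would help the new carbon-carbon bond. The forecaster concluded that O6-C8 would stretch while C2-C5 was still long. For the height of the climb, it reasoned that the acceptor should take something off the barrier, and that the boat shape would add that amount back. The saddle point was expected in the middle of the path. The forecaster pictured a single stage through one saddle, and it expected no intermediate.

Before any number is trusted, its meaning has to be fixed. Throughout, energies are given in electronic energy at B3LYP-D3(BJ)/def2-SVP in the gas phase, unless something else is named, and a barrier is counted from the minimum at the reactant end of the path. Likewise, bond orders are Wiberg bond orders in the IAO basis and charges are IAO charges.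

Where do the two critical atom pairs stand at the start of the bond changes, and what has been paid by then? In the calculation, at 3% of the stretch of the path in which the bonds change the electronic energy at B3LYP-D3(BJ)/def2-SVP in the gas phase is 16.7 kcal/mol above the minimum at the reactant end of the path, with C2-C5 at 2.73 Å (bond order 0.03), O6-C8 at 1.53 Å (0.83).

How high is the top? The path passes over a barrier in electronic energy above the minimum at the reactant end of the path at B3LYP-D3(BJ)/def2-SVP in the gas phase that comes to 30.9 kcal/mol. A second treatment of the same geometries yields a barrier in electronic energy above the minimum at the reactant end of the path at ωB97M-V/def2-TZVP//B3LYP-D3(BJ)/def2-SVP in the gas phase that comes to 37.3 kcal/mol. On the height, the blind forecast of 27.0 kcal/mol for the barrier in electronic energy above the minimum at the reactant end of the path at B3LYP-D3(BJ)/def2-SVP in the gas phase came out 3.9 kcal/mol too low.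

Where along the stretch does that top lie? The transition state comes at 44% of the stretch of the path in which the bonds change. As to its position, the blind forecast that the transition state would be central holds: judged by how far the bond changes have come, the transition state is central.

Which of the two sigma bonds moves when? O6-C8 reaches half of its change at 34% of the stretch of the path in which the bonds change, whereas C2-C5 reaches half of its change at 62% of that stretch. Concerning the sequence, the blind forecast that O6-C8 would change before C2-C5 along the path holds: along the path C2-C5 lags behind O6-C8.

Is there any resting place between the ends? The forecast that the path would run in one stage holds: the path runs in one stage.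

What remains to be checked is the product end of the stretch, where the thing to look at is the contact between C2 and C5 and the gap between O6 and C8: at 100% of the stretch of the path in which the bonds change the electronic energy at B3LYP-D3(BJ)/def2-SVP in the gas phase is 8.9 kcal/mol above the minimum at the reactant end of the path, with C2-C5 at 1.72 Å (bond order 0.86), O6-C8 at 2.52 Å (0.02).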